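Which bonds have to be made and broken, between which labelled atoms, in `C[c:2]1o[c:9](C)[c:4](O)[cH:5]1>>C[C:2]12O[C:9]1(C)[C:4](O)=[CH:5]2`, and how far does the barrier of such a step move from one kind of calculation to another?

In this step, as in every member of its class, a carbon-carbon bond forms, an aromatic carbon-carbon bond becomes a double bond, two aromatic carbon-carbon bonds become single bonds and two aromatic carbon-oxygen bonds become single bonds; the members are steps that start from one molecule, all from a public data set and recomputed here. Of a structure only the changing bonds, and which of them have an atom in common, decide on membership; 10 non-hydrogen atoms is the largest member's size.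

Let us read it from the drawing. The reactant is a furan, a five-membered ring of one oxygen and four carbons. C2 and C9 are the two carbons bonded to the oxygen, and each carries a methyl group. C4, next to C9, carries a hydroxy group, and C5, next to C2, carries a hydrogen. The one bond to be made is C9-C2, which joins the two methyl-bearing carbons. No bond breaks as drawn; three change their order. Written with alternating double bonds, the furan has double bonds at C9-C4 and C2-C5 and a single bond at C4-C5. C9-C4 drops to a single bond, C2-C5 drops to a single bond, and C4-C5 rises to a double bond. The product is bicyclic: the new bond is shared by a three-membered ring of C2, C9 and the oxygen and a four-membered carbon ring of C2, C5, C4 and C9. C2 and C9 each now bear a methyl group, the oxygen and two ring carbons.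

Counted from the minimum at the reactant end of the path: electronic energies, gas phase, geometries from B3LYP-D3(BJ)/def2-SVP throughout. 98.7 kcal/mol at B3LYP-D3(BJ)/def2-SVP, 96.5 kcal/mol at ωB97M-V/def2-TZVP: this step's barrier moves by -2.2 kcal/mol between the two. The class's own record, 61 steps computed alike: a median move of -2.3 kcal/mol, eight of ten from -3.2 kcal/mol to -1.2 kcal/mol: this step lies inside that span. The barrier at ωB97M-V/def2-TZVP of a next step computed alike is estimated by its barrier at B3LYP-D3(BJ)/def2-SVP with the class's median added, give or take 1.1 kcal/mol: in the class itself that held for eight of ten or more of the steps. This step's own two misses: 2.2 kcal/mol with nothing added, 0.1 kcal/mol with the median added (96.4 kcal/mol against 96.5 kcal/mol); the second is within the allowance. The 61 steps counted include this step.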